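`C[S@+:1]([CH-:6]c1ccco1)[C:5](C)(C)[CH3:9]>>C[S:1][CH2:6]c1ccco1.C[C:5](C)=[CH2:9]`

`CCC[CH-:6][S@@+:1](C)[C:5](C)(C)[CH3:9]>>CCC[CH2:6][S:1]C.C[C:5](C)=[CH2:9]`

The pair shown is made of two reactions of a single class: each time, from left to right as drawn, an alpha',beta elimination of a free sulfonium ylide over five centres, the ylide carbon taking the beta hydrogen, giving an alkene and a sulfide.

One group separates the two structures: C6 carries a furan ring, bound through the ring carbon next to oxygen, in the 2-furyl member and an unbranched chain of three carbons in the propyl member. On the left-hand side of each reaction stands a single molecule, the sulfonium ylide, with a formal positive charge on S1 and a formal negative charge on C6. S1 is bonded to C6, to a methyl group and to C5, the central carbon of a tert-butyl group; C9 is one of the three methyl carbons on C5 and bears H9. The right-hand side holds two neutral molecules, a sulfide and an alkene. In both members the right-hand side has the new H9-C6 bond, C9-C5 rises to a double bond, and H9-C9 and C5-S1 are lost. The changed group stands directly on C6, an atom whose bonds change, on both sides of the reaction. In the sulfide, C6 links that group to S1. The alkene, with C5 bearing two methyl groups and C9 as its methylene end, holds no part of the group and is the same molecule in both members.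

Which member has the lower, that is the more negative, reaction energy is said only for differences above 1.0 kcal/mol; a reaction energy is, for both members, the difference between the separate, relaxed molecules of the two sides, left-hand side subtracted from right-hand side; the four numbers rest on the structures optimised at B3LYP-D3(BJ)/def2-SVP; what is compared throughout is the electronic reaction energy in the gas phase.

At B3LYP/def2-SVP, -30.5 kcal/mol is computed as the reaction energy of the 2-furyl member, -42.4 kcal/mol as that of the propyl member: a difference of 11.9 kcal/mol, and the propyl member lies lower.

For the reaction energy at B3LYP-D3(BJ)/def2-SVP the calculation returns -20.7 kcal/mol for the 2-furyl member and -32.8 kcal/mol for the propyl member; the two differ by 12.1 kcal/mol, with the propyl member the lower.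

The difference, the propyl member's reaction energy less the 2-furyl member's, is itself a reaction energy: that of a formal exchange, the propyl member's reaction run forwards and the 2-furyl member's run backwards.

The 2-furyl member's reaction energy shifts by +9.8 kcal/mol between B3LYP/def2-SVP and B3LYP-D3(BJ)/def2-SVP; the propyl member's shifts by +9.6 kcal/mol; the difference reads -11.9 kcal/mol at B3LYP/def2-SVP and -12.1 kcal/mol at B3LYP-D3(BJ)/def2-SVP and so changes by 0.2 kcal/mol.

From 38 reactions of this class 45 pairs were formed and counted: the median shift of a reaction energy is 9.6 kcal/mol in size, the median change of a difference 0.6 kcal/mol; eight in ten differences change by 1.4 kcal/mol or less; ranking is possible at B3LYP/def2-SVP for 35 pairs: at B3LYP-D3(BJ)/def2-SVP the ranking comes out the same in 32, opposite in none, too close to call in 3; this pair was itself counted for the class.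

For one more pair from the class, estimate the difference at B3LYP-D3(BJ)/def2-SVP by the one at B3LYP/def2-SVP; eight times out of ten the two lie within 1.4 kcal/mol; the ranking is kept in 32 of 35 ranked pairs; one reaction energy alone shifts by 9.6 kcal/mol in the median, at least double the 0.6 kcal/mol of a difference; whether either level is right in itself, these counts do not say.

For this pair the rule is off by 0.2 kcal/mol, a miss within the 1.4 kcal/mol that covers eight pairs in ten; at B3LYP/def2-SVP as at B3LYP-D3(BJ)/def2-SVP, the lower reaction energy belongs to the propyl member.

How often such an estimate holds was counted on some computed cases of the class; for further cases it may hold less often.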